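At the reactant end of the path stands one open-chain molecule, and the case under discussion is drawn as `C[CH:1](N)[C:8](C)(C)[N:6]=[C:4]=N>>[H]/N=[C:4](\[N:6]=[C:8](C)C)[CH:1](C)N`. In the reactant, C8 carries two methyl groups and is bonded to both C1 and N6. C1 carries a methyl group, an amino group and a hydrogen. N6 is double-bonded to C4, and C4 is double-bonded in turn to a terminal nitrogen, so that a chain of three atoms with two cumulated double bonds ends the molecule. In the product, C1 with its methyl and amino groups is attached to C4, and C8 keeps its two methyl groups and is joined to N6 alone. Reading the two drawings against each other gives the bond changes: C1-C4 forms and C1-C8 breaks, C8-N6 rises to a double bond, and C4-N6 drops to a single bond. C1 therefore passes from C8 to C4, the two atoms on either side of N6, and N6 itself keeps both of its neighbours. The terminal nitrogen stays on C4 as drawn. In the calculation, the reacting atoms C1, C8, N6 and C4 form a ring of four atoms at the transition state.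

Two conventions hold for what comes next. Unless something else is named, an energy here is an electronic energy at B3LYP-D3(BJ)/def2-SVP in the gas phase, and a barrier is counted from the minimum at the reactant end of the path. Likewise, by bond order is meant the Wiberg bond order in the IAO basis, by charge the IAO charge.

The atom to follow is C1, with its bonds to C4 and C8: at 26% of the stretch of the path in which the bonds change the electronic energy at B3LYP-D3(BJ)/def2-SVP in the gas phase is 64.5 kcal/mol above the minimum at the reactant end of the path, with C1-C4 at 2.29 Å (bond order 0.08), C1-C8 at 1.99 Å (0.71). Where does the transition state lie? The transition state comes at 62% of the stretch of the path in which the bonds change. How far has the change in bonding gone at that point? The two forming and breaking bonds have made 58% of their change in bond order at the transition state, on average: by that measure (under 40% early, over 60% late) it is central; where it lies on the way, in per cent of the stretch, is another measure. How high does that saddle point stand? The calculation gives a barrier of 85.0 kcal/mol in electronic energy above the minimum at the reactant end of the path at B3LYP-D3(BJ)/def2-SVP in the gas phase, and beside it stands a barrier of 85.1 kcal/mol in electronic energy above the minimum at the reactant end of the path at ωB97M-V/def2-TZVP//B3LYP-D3(BJ)/def2-SVP in the gas phase. Along the path the bonds change in one stage.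

Return now to C1 and its bonds to C4 and C8: at 98% of the stretch of the path in which the bonds change the electronic energy at B3LYP-D3(BJ)/def2-SVP in the gas phase is 64.1 kcal/mol above the minimum at the reactant end of the path, with C1-C4 at 1.69 Å (bond order 0.87), C1-C8 at 2.33 Å (0.05). The point at 98% of that stretch is not the path's end: its energy stands 65.2 kcal/mol above the minimum at the product end of the path. For the step as drawn, the computed result is a reaction energy of -1.1 kcal/mol in electronic energy between the minima at the two ends of the path at B3LYP-D3(BJ)/def2-SVP in the gas phase.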